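The core of this compound is a pyrrole joined by a single bond to a naphthalene, at the naphthalene carbon beside the ring fusion. On the neighbouring pyrrole carbon sits a branched carbon that holds a hydrogen, an imidazole attached through a ring nitrogen, and a dichlorophenyl ring. Here is the drawing: `c1ncn([C@@H:4](c2c(cc(Cl)cc2)Cl)[c:2]2c[nH][cH:5][c:9]2-[c:10]2[c:1]3c(ccc[cH:3]3)cc[cH:6]2)c1`

Behind both energies and geometries stands OrbMol v2 (a neural network potential). The bond I care about is C9-C10, with C9 in the pyrrole and C10 in the naphthalene. The motion is a biaryl-type turn through the plane. The imidazole and the dichlorophenyl ring ride along on the branched carbon, attached to C2. Each ring offers a pair of neighbours to the turning bond. Around C9-C10, C1 belongs to a fused ring, C6 bears a hydrogen, C2 bears a branched alkyl carbon and C5 bears a hydrogen.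

The drawing leaves several things open. Which atoms face each other as the rings pass through the plane? How far does the twist travel? Do the bond C9-C10 and the angle at C10 give way during the pass? How near do the hydrogens on each edge come? What does the whole turn cost, and where does the end sit against the start?

At the saddle point C2 faces C6 and C5 faces C1. The twist of one ring against the other moves from about 65° through 5° at the transition state to about 70°. At the transition state the dihedral angle C2-C9-C10-C1 comes to 171°. C9-C10 is 1.49 Å in the transition structure, against 1.48 Å at the start and 1.48 Å at the end. The angle C9-C10-C1 is 120° at the start, 125° at the transition state and 121° at the end.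

Now the hydrogens on the edges. H4 sits on the branched carbon and H6 on C6. On the edge where C2 faces C6, the closest contact at the saddle point is H4···H6 at 1.86 Å. H5 sits on C5, and H3 on the ring carbon bonded to C1. At the saddle point, where C5 meets C1, H5···H3 is down to 1.72 Å. The potential imitates ωB97M-V with def2-TZVPD.

With the shape laid out, on to the cost of the turn, taken at the same three points. Barriers count from the starting minimum, as gas-phase electronic energy, except where stated. The turn takes a climb of 13.1 kcal/mol in electronic energy to the saddle point and comes to a free energy barrier of 14.3 kcal/mol at 298 K (Grimme's treatment of low modes). The barrier comes from one starting conformer. The end lies at 0.2 kcal/mol in electronic energy against the start, which counts as level. In free energy at 298 K the end lies at 0.3 kcal/mol against the start. A second flat form, C2 beside C1, was left out.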